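`[H]/[N:3]=[CH:2]\C.C[C:7](N)=[O:9]`

Four reacting atoms, C7, O9, C2 and N3, make up the ring at the saddle point of this step: `[H]/[N:3]=[CH:2]\C.C[C:7](N)=[O:9]>>C[C@@:7]1(N)[O:9][C@H:2](C)[NH:3]1`. The bonds that change in this step: a carbon-nitrogen bond forms, a carbon-oxygen bond forms, a carbon-nitrogen double bond becomes a single bond and a carbon-oxygen double bond becomes a single bond; the members of its class, steps that start from two molecules, drawn from a public data set and recomputed here, share this pattern. For the class it counts which bonds change and which of them share an atom, nothing else in the molecules; no member has more than 9 non-hydrogen atoms.

One molecule is ethanimine, the imine of acetaldehyde. Its C2 carries a methyl group and one hydrogen and is double-bonded to N3. N3 carries one hydrogen, drawn on the same side of the double bond as the methyl group on C2. The other molecule is acetamide. Its carbonyl carbon, C7, carries a methyl group and an amino group and is double-bonded to O9.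

The two double bonds meet end to end, with the atoms crossed over: the nitrogen of the imine pairs with the carbonyl carbon, and the carbonyl oxygen pairs with the imine carbon. C7-N3 is a new bond, and O9-C2 is a new bond. C7-O9 drops to a single bond, and C2-N3 drops to a single bond.

The product is a saturated ring in which O9 and N3 stand opposite each other, and so do C7 and C2. C7 now bears its methyl and amino groups plus both ring heteroatoms, and C2 bears its methyl group, its hydrogen and the same two heteroatoms. Both carbons are drawn as stereocentres.

B3LYP-D3(BJ)/def2-SVP for energies, geometries and harmonic frequencies alike, ideal gases at 298.15 K and 1 atm each; in this class two molecules meet at the saddle point, and barriers count from the separated molecules. A free energy of activation holds more than the electronic barrier: the changes in zero-point energy and thermal enthalpy, and the entropy change times minus the temperature. This step's barrier goes from 42.5 kcal/mol in electronic energy to 57.5 kcal/mol in free energy: by +15.0 kcal/mol. At the saddle point the two partners travel and tumble as one body; the free motion that is lost shows in the entropy term, +14.5 kcal/mol by itself. +14.1 kcal/mol is the median correction over 46 of the class's steps, and +12.8 kcal/mol to +15.1 kcal/mol holds four in five of them; the step told here lies inside that range. With only the electronic barrier of a further step in hand: add 14.1 kcal/mol, keep 1.3 kcal/mol as margin; at least four of five counted steps lay inside. Tried on this step: 42.5 kcal/mol and 14.1 kcal/mol add up to 56.6 kcal/mol; the calculation gives 57.5 kcal/mol: 0.9 kcal/mol off, inside the margin.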